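A: How high is the barrier for this step, and what becomes of that number from one level of theory to another?

B: In `C[C:9]#[CH:5].FC(F)[S:2][OH:1]>>C/[CH:9]=[CH:5]/[S@@:2](C(F)F)=[O:1]`, the bonds to make are C9-H1 and C5-S2, and the bond to break is O1-H1. Read the labels slowly. H1 stands on O1 on the left and on C9 on the right. S2 carries the difluoromethyl group on both sides, and on the right it is also joined to C5, the end carbon with a hydrogen of its own. C9 is the carbon that bears the methyl group. C9-C5 is drawn triple on the left and double on the right, and O1 stays attached to S2 on both sides, by a bond drawn single on the left and double on the right.

As drawn, from left to right, this step is a syn addition of a sulfenic acid to an alkyne over five centres, giving the vinyl sulfoxide.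

The structures tell us which bonds change, and there they stop. Three questions stay open. How high does the saddle point stand above the two separated molecules? What energy lies between the two sides of the reaction? And what does each of those numbers become at another level of theory?

The geometries come from B3LYP-D3(BJ)/def2-SVP: the saddle point and the minima on both sides were optimised there, and every other level is a single point on those geometries. From here on, unless the sentence names something else, read every energy as electronic energy at B3LYP-D3(BJ)/def2-SVP in the gas phase and every barrier as measured from the separated molecules.

Begin with the level that produced the structures. The calculation gives the step a 13.0 kcal/mol barrier at B3LYP-D3(BJ)/def2-SVP in the gas phase, in electronic energy, above the separated molecules. The overall step comes with a reaction energy of -22.3 kcal/mol at B3LYP-D3(BJ)/def2-SVP in the gas phase, in electronic energy, between the separate, relaxed molecules of the two sides.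

Now take the next level, a single point on the structures already in hand. Here the step has an 18.1 kcal/mol barrier at M06-2X/6-31G(d)//B3LYP-D3(BJ)/def2-SVP in the gas phase, in electronic energy, above the separated molecules. The overall step comes with a reaction energy of -22.9 kcal/mol at M06-2X/6-31G(d)//B3LYP-D3(BJ)/def2-SVP in the gas phase, in electronic energy, between the separate, relaxed molecules of the two sides. Going from B3LYP-D3(BJ)/def2-SVP to M06-2X/6-31G(d)//B3LYP-D3(BJ)/def2-SVP, in electronic energy in the gas phase, raises the barrier, counted from the separated molecules, by 5.1 kcal/mol.

One level remains, again a single point on those structures. Here the step has an 11.1 kcal/mol barrier at PBE0-D3(BJ)/def2-TZVP//B3LYP-D3(BJ)/def2-SVP in the gas phase, in electronic energy, above the separated molecules. The overall step comes with a reaction energy of -33.4 kcal/mol at PBE0-D3(BJ)/def2-TZVP//B3LYP-D3(BJ)/def2-SVP in the gas phase, in electronic energy, between the separate, relaxed molecules of the two sides. Going from B3LYP-D3(BJ)/def2-SVP to PBE0-D3(BJ)/def2-TZVP//B3LYP-D3(BJ)/def2-SVP, in electronic energy in the gas phase, lowers the barrier, counted from the separated molecules, by 1.9 kcal/mol. Outside that comparison, ωB97M-V/def2-TZVP, which benchmarks usually find more accurate, gives this step a barrier of 18.8 kcal/mol and a reaction energy of -26.5 kcal/mol on the same geometries.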